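`O=[N+]([O-])c1ccc(/[CH:2]=[CH:1]\[O:9][CH2:3][C:7]#[CH:6])cc1`

C2 carries a para-nitrophenyl ring and is doubly bonded to C1. C1 carries O9, and O9 is joined to the methylene carbon C3, whose neighbour C7 is the inner carbon of a terminal alkyne ending in C6. The reaction as drawn is `O=[N+]([O-])c1ccc(/[CH:2]=[CH:1]\[O:9][CH2:3][C:7]#[CH:6])cc1>>O=[N+]([O-])c1ccc([C@H:2]([CH:6]=[C:7]=[CH2:3])[CH:1]=[O:9])cc1`. As drawn, from left to right, this step is a propargyl Claisen-type [3,3]-sigmatropic rearrangement to an allene. C2-C6 forms and O9-C3 breaks; C1-O9 rises to a double bond, C2-C1 drops to a single bond, C3-C7 rises to a double bond and C7-C6 drops to a double bond. In the transition state the reacting atoms form a ring of six atoms.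

One would expect the nitro group to lower the barrier slightly, since it could stabilise negative character gathering at C2. The forecaster reasoned that the cis geometry of the enol ether would raise the barrier somewhat. That rise should offset the electronic help. The forecaster judged that the new carbon-oxygen double bond of the aldehyde should be the main driving force. The cumulated allene and the lost conjugation between the aryl ring and the former enol ether double bond were expected to pay back part of that gain. The forecaster concluded that the step should release energy overall.

What follows is electronic energy at ωB97M-V/def2-TZVP on geometries from B3LYP-D3(BJ)/def2-SVP in the gas phase wherever nothing else is named, with each barrier counted from the reactant at its lowest located minimum. The calculation gives a barrier in electronic energy above the reactant at its lowest located minimum at ωB97M-V/def2-TZVP//B3LYP-D3(BJ)/def2-SVP in the gas phase that comes to 33.7 kcal/mol. The blind forecast of 30.0 kcal/mol for the barrier in electronic energy above the reactant at its lowest located minimum at ωB97M-V/def2-TZVP//B3LYP-D3(BJ)/def2-SVP in the gas phase was 3.7 kcal/mol too low.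

With zero-point energy included, the step has a barrier in electronic energy with zero-point energy above the reactant at its lowest located minimum at ωB97M-V/def2-TZVP//B3LYP-D3(BJ)/def2-SVP in the gas phase that comes to 31.7 kcal/mol. Enthalpy brings a barrier in enthalpy above the reactant at its lowest located minimum at ωB97M-V/def2-TZVP//B3LYP-D3(BJ)/def2-SVP in the gas phase that comes to 31.3 kcal/mol. In free energy with harmonic modes the step shows a barrier in free energy (harmonic, 1 atm) above the reactant at its lowest located minimum at ωB97M-V/def2-TZVP//B3LYP-D3(BJ)/def2-SVP in the gas phase that comes to 33.3 kcal/mol. With low modes after Grimme the free energy comes out as a barrier in free energy (low modes after Grimme, 1 atm) above the reactant at its lowest located minimum at ωB97M-V/def2-TZVP//B3LYP-D3(BJ)/def2-SVP in the gas phase that comes to 32.5 kcal/mol.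

The standard state of a free energy names the pressure or concentration at which every species is taken to stand, a gas pressure for a gas and a molar concentration for a dissolved species. The molar standard state gives a barrier in free energy (harmonic, 1 M) above the reactant at its lowest located minimum at ωB97M-V/def2-TZVP//B3LYP-D3(BJ)/def2-SVP in the gas phase that comes to 33.3 kcal/mol. Treated with low modes, the molar standard state brings a barrier in free energy (low modes after Grimme, 1 M) above the reactant at its lowest located minimum at ωB97M-V/def2-TZVP//B3LYP-D3(BJ)/def2-SVP in the gas phase that comes to 32.5 kcal/mol.

A further starting point is the end of the path itself, with a barrier in electronic energy above the minimum at the reactant end of the path at ωB97M-V/def2-TZVP//B3LYP-D3(BJ)/def2-SVP in the gas phase that comes to 33.7 kcal/mol.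

The step leads on to the product. The path has a reaction energy of -17.3 kcal/mol in electronic energy between the minima at the two ends of the path at B3LYP-D3(BJ)/def2-SVP in the gas phase. The refined energies show a reaction energy of -18.2 kcal/mol in electronic energy between the minima at the two ends of the path at ωB97M-V/def2-TZVP//B3LYP-D3(BJ)/def2-SVP in the gas phase. The two sides have a reaction energy of -18.2 kcal/mol in electronic energy between the separate, relaxed molecules of the two sides at ωB97M-V/def2-TZVP//B3LYP-D3(BJ)/def2-SVP in the gas phase. The blind forecast of -14.0 kcal/mol for the reaction energy in electronic energy between the separate, relaxed molecules of the two sides at ωB97M-V/def2-TZVP//B3LYP-D3(BJ)/def2-SVP in the gas phase was 4.2 kcal/mol too high.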